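`O=C(C(F)(F)F)/[CH:9]=[CH:4]/[O:6][CH2:3][C:5]#[CH:7]>>O=C(C(F)(F)F)[C@@H:9]([CH:7]=[C:5]=[CH2:3])[CH:4]=[O:6]`

`CCOC(=O)/[CH:9]=[CH:4]/[O:6][CH2:3][C:5]#[CH:7]>>CCOC(=O)[C@H:9]([CH:7]=[C:5]=[CH2:3])[CH:4]=[O:6]`

The two reactions shown share their class: either one, taken from left to right as drawn, is a propargyl Claisen-type [3,3]-sigmatropic rearrangement to an allene.

A single group separates the two reactions: the group on C9 is trifluoroacetyl in the trifluoroacetyl member and ethoxycarbonyl in the ethoxycarbonyl member. Each group joins C9 through a carbonyl carbon, which carries a trifluoromethyl group in the trifluoroacetyl member and an ethoxy group in the ethoxycarbonyl member. On the left-hand side of each reaction stands an open chain: C9 is double-bonded to C4, C4 is bonded to O6, O6 to the methylene carbon C3, and C3 to C5, which ends the chain in a triple bond to the terminal carbon C7. On the right-hand side C9 bears a hydrogen, the changed group, the aldehyde carbon C4 and C7 of an allene whose other end is C3 as a terminal methylene. The new bond is C9-C7, and O6-C3 is gone. C4-O6 rises to a double bond, C3-C5 rises to a double bond, C9-C4 drops to a single bond, and C5-C7 is double on the right-hand side where it was triple on the left. In both members and on both sides the changed group stands directly on C9, one of the atoms whose bonds change.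

What is compared throughout is the electronic reaction energy at B3LYP-D3(BJ)/def2-SVP; structures are not part of the comparison: reactants and products are the gas-phase ones in both media; which member has the lower, that is the more negative, reaction energy is said only for differences above 1.0 kcal/mol; a reaction energy is, for both members, the difference between the reactant and the product, each at its lowest located minimum, left-hand side subtracted from right-hand side. In the gas phase the trifluoroacetyl member shows a reaction energy of -13.1 kcal/mol, the ethoxycarbonyl member one of -15.9 kcal/mol; the ethoxycarbonyl member's reaction energy is the lower of the two, by 2.8 kcal/mol. Taken in a conductor-like polarizable continuum model of acetonitrile, the reaction energy is -11.7 kcal/mol in the trifluoroacetyl member's case and -15.3 kcal/mol in the ethoxycarbonyl member's, so that the ethoxycarbonyl member lies 3.6 kcal/mol lower. Run the ethoxycarbonyl member's reaction forwards and the trifluoroacetyl member's backwards, on paper: the energy of that exchange is the ethoxycarbonyl member's reaction energy less the trifluoroacetyl member's. The step from the gas phase to the conductor-like model of acetonitrile changes the reaction energy of the trifluoroacetyl member by +1.4 kcal/mol and that of the ethoxycarbonyl member by +0.6 kcal/mol; the difference reads -2.8 kcal/mol in the gas phase and -3.6 kcal/mol in the conductor-like model of acetonitrile and so changes by 0.8 kcal/mol. The count for this class covers 80 pairs built from 55 reactions: 0.5 kcal/mol is the median size of a difference's change, 0.6 kcal/mol that of a reaction energy's shift; in eight pairs out of ten the change is 0.8 kcal/mol or less; a lower member is named in the gas phase in 70 pairs; in the conductor-like model of acetonitrile that member stays lower in 65, gives way in none, and the call is too close in 5; this pair is one of the pairs counted for the class. For a pair of the class that was not counted, the difference in the gas phase serves as the estimate in the conductor-like model of acetonitrile, to within 0.8 kcal/mol eight times out of ten; the lower member stays the lower in 65 of 70 pairs that can be ranked; single reaction energies are shifted more, but less than twice as much: 0.6 kcal/mol against 0.5 kcal/mol in the median; the counts compare one setting with the other and give no verdict on the continuum model. Held against that rule, this pair's difference changes by 0.8 kcal/mol, within the rule's 0.8 kcal/mol; the ethoxycarbonyl member stays the lower member, in the gas phase and in the conductor-like model of acetonitrile.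

How often such an estimate holds was counted on some computed cases of the class; for further cases it may hold less often.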